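`[H]/N=[C-:9]/[NH+:3]=[CH2:1].C[CH3:6]`

On the drawing, C9 carries an imino group, N3 joins C9 to the methylene end C1, and the other molecule carries just two methyl groups: `[H]/N=[C-:9]/[NH+:3]=[CH2:1].C[CH3:6]>>[H]/N=[CH:9]/[NH:3][CH2:1][CH2:6]C`. A class here gathers steps in which the same bonds change; in this step a carbon-carbon bond forms, a carbon-hydrogen bond forms, a carbon-hydrogen bond breaks and a carbon-nitrogen double bond becomes a single bond; its fellow members are steps that start from two molecules, from a public data set, recomputed here. Membership goes by the changing bonds and by which of them share an atom, not by what else the molecules bear; the largest member has 9 non-hydrogen atoms.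

The first molecule, `[H]/N=[C-:9]/[NH+:3]=[CH2:1]`, is an open chain of four heavy atoms. C9 holds the formal negative charge and no hydrogen; it has a double bond to the imino nitrogen and a single bond to N3. N3 holds the formal positive charge and one hydrogen, and it has a double bond to C1, which bears two hydrogens. The second molecule, `C[CH3:6]`, is ethane; C6 is one of its two carbons, and H6 is one of the three hydrogens on C6. Two bonds form and one breaks. C6-H6 breaks, and H6 ends on C9 in a new C9-H6 bond. C6 ends on C1 in a new C1-C6 bond, and C1-N3 drops to a single bond. The product has no formal charges: C9 now bears the former H6, and N3 now bears a propyl chain through C1 and C6.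

Electronic energies in the gas phase, barriers from the separated molecules; both levels on geometries from B3LYP-D3(BJ)/def2-SVP. From M06-2X/def2-TZVP to ωB97M-V/def2-TZVP this step's barrier goes from 23.8 kcal/mol to 23.9 kcal/mol: by +0.1 kcal/mol. Eight of ten of the 54 steps of its class computed alike show a move between -2.1 kcal/mol and -0.5 kcal/mol, with a median of -1.4 kcal/mol: this step lies over the upper end of that span. The barrier at ωB97M-V/def2-TZVP of a next step computed alike is estimated by its barrier at M06-2X/def2-TZVP with the class's median added, give or take 0.9 kcal/mol: it held in eight of ten or more of these steps. If nothing is added, this step's barrier at M06-2X/def2-TZVP is 0.1 kcal/mol off the one at ωB97M-V/def2-TZVP; once the median is added the distance is 1.5 kcal/mol (the sum: 22.4 kcal/mol): outside the allowance; for this one step adding the median widens the miss. The 54 steps counted include this step.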